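The forecaster thought on seeing the structures that both molecules would pay for this step. Partner A is `CC[C:6](=[O:2])O`, which bears O2 and C6, and partner B is `C=[C:1]([CH3:3])[O:7]C`, which bears C1, C3, H3 and O7. As drawn, C1 is doubly bonded to a methylene end and carries the methyl carbon C3 and the methoxy oxygen O7, while C6 carries an ethyl group, a hydroxyl group and the carbonyl oxygen O2. C6-O7 and O2-H3 are the new bonds, and C3-H3 and C1-O7 are lost. C6-O2 drops to a single bond and C3-C1 rises to a double bond. At the transition state the reacting atoms form a ring of six atoms.

What can be said before any calculation? The forecaster reasoned that partner B would give up a strong carbon-oxygen bond and end as an allene. It reasoned that partner A would give up a stabilised carbonyl double bond and end with three oxygens on C6. The forecaster concluded that the step would be strongly uphill and that the transition state would be late. The forecaster expected the barrier to be set by the price of breaking that strong bond at C1 and of building the allene. At that saddle point the forecaster expected C3-H3 to be stretched and O2-H3 to be short already. It reasoned that the transfer of H3 to O2 would run ahead of the heavier atoms at C1 and C6.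

Each of these claims needs a number. What kind of point is being judged in the first place? The saddle point shows a single imaginary frequency of 627i cm-1, and the path has a single stage.

How high does it stand? For any height the convention comes first: the level is ωB97M-V/def2-TZVP//B3LYP-D3(BJ)/def2-SVP in the gas phase and the energies are given in electronic energy, unless something else is named; a barrier is counted from the separated molecules. On the geometries optimised at B3LYP-D3(BJ)/def2-SVP, the saddle point's and those of the minima on both sides, the barrier in electronic energy above the separated molecules in the gas phase comes to 73.2 kcal/mol at B3LYP-D3(BJ)/def2-SVP, 76.7 kcal/mol at M06-2X/def2-TZVP and 77.0 kcal/mol at ωB97M-V/def2-TZVP. The blind forecast of 58.0 kcal/mol for the barrier in electronic energy above the separated molecules at ωB97M-V/def2-TZVP//B3LYP-D3(BJ)/def2-SVP in the gas phase lies 19.0 kcal/mol under the calculated value. And how do the two ends of the step compare? Between them the calculation places a reaction energy of 36.7 kcal/mol in electronic energy between the separate, relaxed molecules of the two sides at ωB97M-V/def2-TZVP//B3LYP-D3(BJ)/def2-SVP in the gas phase.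

Now the hydrogen, the atom that changes its neighbour in this ring. Where does H3 stand between C3 and O2? On the oxygen side, the path offers O2-H3 measuring 0.97 Å at the product end of the path and O2-H3 measuring 1.07 Å at the transition state. The forecast of 1.20 Å for O2-H3 is 0.13 Å longer than the calculated value. The carbon side runs from C3-H3 measuring 1.10 Å at the reactant end of the path to C3-H3 measuring 1.67 Å at the transition state. The forecast of 1.42 Å for C3-H3 is 0.25 Å shorter than the calculated value.

What of O7, passed from C1 to C6? The optimised structure has C1-O7 measuring 1.37 Å at the reactant end of the path and C1-O7 measuring 1.71 Å at the transition state. Its new partner appears with C6-O7 measuring 1.42 Å at the product end of the path and C6-O7 measuring 1.62 Å at the transition state. Which motions carry the imaginary mode? Two of the shares are these: of the stretching of the four forming and breaking bonds in the imaginary mode, C3-H3 makes up 45%, and of the stretching of the four forming and breaking bonds in the imaginary mode, C1-O7 makes up 25%.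

To put the four bonds on a common measure, one convention remains: the bond orders are of Wiberg's kind, in the IAO basis and the charges are IAO charges, at B3LYP-D3(BJ)/def2-SVP. Does charge cross between the partners? Here partner B has given up 0.04 e of charge at the transition state, and partner A has taken up 0.04 e of charge at the transition state. Which pairing of filled and empty orbitals lies closer? The gap from the HOMO of partner B to the LUMO of partner A at B3LYP-D3(BJ)/def2-SVP, 6.2 eV, is smaller than the gap from the HOMO of partner A to the LUMO of partner B at B3LYP-D3(BJ)/def2-SVP, 8.3 eV. And the atoms of the moving hydrogen's old bond? H3 carries 0.16 e on H3 at the reactant end of the path and 0.30 e on H3 at the transition state. For C3 the charges are -0.41 e on C3 at the reactant end of the path and -0.57 e on C3 at the transition state.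

What remains of each bond at the saddle point? The bond order of C6-O7 at the transition state, 0.63, and that of O2-H3, 0.60, are about the same, and the bond order of C1-O7 at the transition state, 0.56, is larger than that of C3-H3, 0.25. How far has each come from its starting point? C6-O7 stands at 69% of its change in bond order at the transition state, and O2-H3 stands at 73% of its change in bond order. C3-H3 stands at 76% of its change in bond order, and C1-O7 stands at 46% of its change in bond order. Along the path C3-H3 and O2-H3 change together. One measure is left for the saddle point as a whole: on average the four forming and breaking bonds stand at 66% of their change in bond order at the transition state. The blind forecast that the transition state would be late holds: the saddle point is late.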